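Exam question: in the step `N[C:3](N)=[C:4]1C[C:2]1(N)[NH2:8]>>N[C:3](N)([C:4]1=[C:2](N)C1)[NH2:8]`, which bonds change, and how high is the barrier?

C3-N8 has to be made and C2-N8 has to be broken. The steps of one class all share one pattern of changing bonds between the same elements; in this step a carbon-nitrogen bond forms, a carbon-nitrogen bond breaks, a carbon-carbon single bond becomes a double bond and a carbon-carbon double bond becomes a single bond; the members are steps that start from one molecule, taken from two public data sets and computed anew. The class takes in which changing bonds share an atom and leaves out all else in a structure; in size the members go up to 9 non-hydrogen atoms.

The reactant is built on a three-membered carbon ring made up of C2, C4 and one methylene carbon. C2 is a saturated ring carbon that bears two amino groups, and N8 is the nitrogen of one of them. C4 is the neighbouring ring carbon; it has no hydrogen and carries an exocyclic double bond to C3. C3 stands outside the ring and bears two amino groups of its own, which makes four amino groups in the molecule. C2 and C3 are both bonded to C4 and have no bond to each other, so N8 starts on one neighbour of C4 and ends on the other. At the saddle point C2, C3, C4 and N8 form a ring of four atoms. C4-C3 drops to a single bond. The product has a double bond C2-C4 inside the three-membered ring: C2 now bears one amino group, and C4 bears C3, which now carries three amino groups, N8 among them.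

Both barriers count from the minimum at the reactant end of the path, at B3LYP-D3(BJ)/def2-SVP in the gas phase, with geometries and harmonic frequencies of that level; in this class one molecule passes through the saddle point. Zero-point energy is what a molecule's vibrations keep at absolute zero; a barrier takes in its change from starting point to saddle point. This step's barrier: 64.0 kcal/mol in electronic energy, 62.2 kcal/mol with zero-point energy; the correction is -1.8 kcal/mol. Counted over 165 of the class's steps, the correction has a median of -1.8 kcal/mol; the middle four fifths reach from -2.9 kcal/mol to -1.1 kcal/mol; the step told here lies inside that range. On a further step of the class take 1.8 kcal/mol off the electronic barrier and keep a margin of 1.1 kcal/mol: that held in at least four of five counted steps. Here: 64.0 kcal/mol less 1.8 kcal/mol leaves 62.2 kcal/mol, against 62.2 kcal/mol computed: 0.0 kcal/mol apart, inside the margin.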